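`CO[C:5]1=[C:9](c2ccccn2)[CH2:3][O:8][C:2](=O)[CH2:7]1>>CO[C:5]([C:9](c1ccccn1)=[CH2:3])=[CH2:7].O=[C:2]=[O:8]`

`CCC[C:9]1=[C:5](OC)[CH2:7][C:2](=O)[O:8][CH2:3]1>>CCC[C:9]([C:5](OC)=[CH2:7])=[CH2:3].O=[C:2]=[O:8]`

Taken from left to right as drawn, the one reaction is a retro-hetero-Diels-Alder loss of carbon dioxide from a 3,6-dihydro-2-pyranone to a diene and so is the other.

The single change between the two structures is the group on C9: a 2-pyridyl group in the 2-pyridyl member, a propyl group in the propyl member. The 2-pyridyl group is bonded to C9 through the ring carbon next to its nitrogen, the propyl group through one end of its three-carbon chain. The left-hand side of each reaction is one molecule, with a six-membered ring of five carbons and one oxygen. From the double bond C5-C9, this ring runs through the methylene C3 to O8, then to the carbonyl carbon C2, and through the methylene C7 back to C5, which bears a methoxy group. The right-hand side holds two molecules: carbon dioxide, made up of C2, O8 and the carbonyl oxygen, and an open-chain diene with the carbon backbone C7, C5, C9, C3. Two bonds break: C7-C2 and C3-O8. C7-C5, C9-C3 and O8-C2 each rise to a double bond, and C5-C9 drops to a single bond. On each side, the changed group sits directly on C9, an atom whose bonds change. On the right-hand side, C9 is an inner carbon of the diene, and C3 is the methylene end bonded to it. C3, an end of the broken bond C3-O8, is a direct neighbour of C9. C7, an end of the broken bond C7-C2, lies two bonds from C9, beyond C5.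

At neither level is a structure relaxed again: reactants and products stand as optimised at B3LYP-D3(BJ)/def2-SVP; a reaction energy is, for both members, the difference between the separate, relaxed molecules of the two sides, left-hand side subtracted from right-hand side; the four reaction energies are electronic energies, computed for the gas phase; lower means further towards the negative; at 1.0 kcal/mol or less apart, two reaction energies are too close to call. At B3LYP/def2-SVP the reaction energy of the 2-pyridyl member is 0.6 kcal/mol and that of the propyl member -3.9 kcal/mol: a difference of 4.5 kcal/mol, and the propyl member lies lower. The 2-pyridyl member's reaction energy at B3LYP-D3(BJ)/def2-SVP amounts to 4.7 kcal/mol, the propyl member's to 0.6 kcal/mol: a difference of 4.1 kcal/mol, and the propyl member lies lower. The propyl member's reaction energy less the 2-pyridyl member's equals the energy of an exchange on paper, in which the propyl member's reaction runs forwards and the 2-pyridyl member's backwards. The shifts from B3LYP/def2-SVP to B3LYP-D3(BJ)/def2-SVP are +4.1 kcal/mol (the 2-pyridyl member) and +4.5 kcal/mol (the propyl member): the difference goes from -4.5 kcal/mol to -4.1 kcal/mol, a change of 0.4 kcal/mol. In this class, where 387 pairs of 306 reactions are counted, signs aside, the median is 4.5 kcal/mol for a reaction energy's shift and 0.4 kcal/mol for a difference's change, and 0.9 kcal/mol bounds the change in eight pairs out of ten; for the 276 pairs that can be ranked at B3LYP/def2-SVP, the ranking at B3LYP-D3(BJ)/def2-SVP is the same in 258, reversed in none and too close to call in 18; this pair was itself counted. On a further pair from this class, the difference at B3LYP/def2-SVP serves as the estimate at B3LYP-D3(BJ)/def2-SVP, to within 0.9 kcal/mol eight times out of ten; the lower member stays the lower in 258 of 276 pairs that can be ranked; the 0.4 kcal/mol of a difference compares with 4.5 kcal/mol for a reaction energy on its own: at least double; agreement between the two settings is counted; the accuracy of either level is a separate matter. Carried over unchanged, this pair's difference would be off by 0.4 kcal/mol, within the 0.9 kcal/mol allowed; the ranking is the same both times: the propyl member lies lower at B3LYP/def2-SVP and at B3LYP-D3(BJ)/def2-SVP.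

How often such an estimate holds was counted on some computed cases of the class; for further cases it may hold less often.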